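On seeing `CC(CO)[CH2:6][OH:8]` go to `C[C@H]([CH:6]=[O:8])CO` and `[H][H]`, the forecaster thought of a four-centre loss of dihydrogen from a primary alcohol. The drawn structures give the bookkeeping: C6-H6 breaks, O8-H8 breaks, H6-H8 forms, and C6-O8 rises to a double bond. The four reacting atoms must close a ring of four at the saddle point.

The forecaster reasoned that the two departing hydrogens would have to approach each other while still partly bound to carbon and to oxygen. It reasoned that overlap in such a ring should be poor, so the barrier was expected to be very high. The forecaster judged that the methyl and hydroxymethyl groups on the neighbouring carbon would weaken C6-H6 slightly, and it reasoned that the barrier should therefore stand a little under that of the simplest alcohol. The remote hydroxyl group was thought to stabilise the starting minimum, and the forecaster assumed that the two effects would roughly cancel. For the geometry, the forecaster expected C6-H6 to be stretched beyond the midpoint of its breaking. It expected O8-H8 to be stretched by a smaller amount, since the hydroxyl hydrogen was thought to be the more acidic one and to transfer more readily. The forecaster argued that a costly step with a high barrier should have its saddle point displaced toward the products, so the transition state was guessed to be late.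

The geometry comes before the energy. The calculation starts from C6-H6 measuring 1.11 Å at the reactant end of the path and O8-H8 measuring 0.97 Å. At the saddle point it gives 1.00 Å for H6-H8 and 1.48 Å for C6-H6 and 1.38 Å for O8-H8 at the transition state, and the separated dihydrogen shows H6-H8 measuring 0.76 Å at the product end of the path. The mode that carries the molecule over the top has a single imaginary frequency of 2104i cm-1. Within that motion, of the stretching of the three forming and breaking bonds in the imaginary mode, O8-H8 makes up 45%, and of the stretching of the three forming and breaking bonds in the imaginary mode, H6-H8 makes up 40%.

The next question is how far each bond has changed. A convention is needed here: by bond order is meant the Wiberg bond order in the IAO basis, by charge the IAO charge, at B3LYP-D3(BJ)/def2-SVP. According to the calculation, C6-H6 has covered 59% of the way to its product bond order at the transition state, and O8-H8 has covered 79% of the way to its product bond order. The guess that O8-H8 would be stretched less than C6-H6 does not hold. For the new bond, H6-H8 has covered 28% of the way to its product bond order. Over the whole ring, the three forming and breaking bonds have made 55% of their change in bond order on average. The calculation also gives a C6-O8 bond order of 1.13. The charges at the saddle point include a charge of -0.04 e on H6 and a charge of 0.19 e on C6. As for the course of the reaction, the path runs in one stage.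

The height of the climb remains. For the energies, unless something else is named, an energy here is an electronic energy at ωB97M-V/def2-TZVP on geometries from B3LYP-D3(BJ)/def2-SVP in the gas phase, and a barrier is counted from the minimum at the reactant end of the path. The calculation gives a barrier of 87.3 kcal/mol in electronic energy above the minimum at the reactant end of the path at ωB97M-V/def2-TZVP//B3LYP-D3(BJ)/def2-SVP in the gas phase. The products lie at a reaction energy of 23.0 kcal/mol in electronic energy between the minima at the two ends of the path at ωB97M-V/def2-TZVP//B3LYP-D3(BJ)/def2-SVP in the gas phase.

The verdicts go item by item. On the bond from carbon to hydrogen: the blind forecast of 1.55 Å for C6-H6 at the transition state came out 0.07 Å too long, which counts as a hit. On the bond from oxygen to hydrogen: the forecast of 1.30 Å for O8-H8 came out 0.08 Å too short, which counts as a hit. On the place of the saddle point along the path: the blind forecast that the transition state would be late does not hold: the saddle point is central. On the barrier: the blind forecast of 82.0 kcal/mol for the barrier in electronic energy above the minimum at the reactant end of the path at ωB97M-V/def2-TZVP//B3LYP-D3(BJ)/def2-SVP in the gas phase came out 5.3 kcal/mol too low.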